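In all three molecules below, every bond present before the step is present after it, and a single drawing serves for both the start and the end. In each the step is a rotation around the bond that joins two aromatic rings, through the flat form. Each axis joins a five-membered ring to a six-membered ring, and each five-membered ring carries a further ring beside the axis. Both energies and geometries stem from the neural network potential OrbMol v2.

The first molecule is `c1c(cc[c:7](-[n:3]2[c:1](-[c:8]3[c:4]4ccccc4cc[cH:6]3)[cH:2]c(n2)C(F)(F)F)c1)S(=O)(=O)N`, case A. Its axis, C1-C8, links a pyrazole ring with a trifluoromethyl group to a naphthalene unit, and the benzene ring on N3 carries a sulfonamide group opposite that link. Of the four atoms beside the axis of case A, C2 bears a hydrogen, N3 bears an aryl ring, C6 bears a hydrogen and C4 belongs to a fused ring.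

The second is `c1(nc2[cH:9][c:11](-[n:16]3[c:13]4cc(c(cc4n[c:14]3-[c:10]3sccn3)C)C)[c:12](cc2c(n1)N)Cl)N`, case B. Here N16-C11 links a benzimidazole with two methyl groups to the benzene ring of a quinazoline with two amino groups, and a thiazole ring sits on C14. Of the four atoms beside the axis of case B, C14 bears an aryl ring, C13 belongs to a fused ring, C12 bears a chlorine and C9 bears a hydrogen.

The third is `c1[cH:23][c:21]([c:20](cc1)Cl)-[n:17]1[c:18]2CCCc2c[c:19]1-[c:24]1ccccc1`, case C. In this molecule N17-C21 links a pyrrole ring, fused to a five-membered carbon ring, to a benzene ring, and the group on C19 is a phenyl ring. Next to the axis of case C, C18 belongs to a fused ring, C19 bears an aryl ring, C23 bears a hydrogen and C20 bears a chlorine.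

How do the three barriers rank?

The twist about C1-C8 of case A moves from about 70° through 2° at the top to about 75°. At the top N3 of case A faces C6 and C2 faces C4. At the top, where N3 of case A meets C6, C7···H6 is down to 2.20 Å. A turn about C7-N3 of case A comes with the motion.

The angle between the two ring planes of case C goes from about 65° at the outset to 7° at the top and to about 65° at the finish. In the flat form of case C C19 lines up with C23, and C18 with C20. Where C19 of case C passes C23, the nearest approach is C24···H23 at 2.08 Å. A turn about C19-C24 of case C comes with the motion.

At the outset the angle between the two ring planes of case B is about 75°, at the top 14°, at the finish about 75°. In the flat form of case B C14 lines up with C9, and C13 with C12. On the edge where C14 of case B faces C9, the closest contact at the top is C10···H9 at 2.15 Å. The group joined through C14-C10 of case B turns as well.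

The potential was fitted to ωB97M-V in def2-TZVPD. All three energy profiles are read against one kind of reference point. Energies are gas-phase electronic energy, measured from the starting minimum.

The calculation finds a 13.4 kcal/mol barrier for case A and a 24.8 kcal/mol barrier for case C. It also locates a saddle point 30.4 kcal/mol above the start for case B. Each barrier comes from one starting conformer only. The end of case A lies at 0.0 kcal/mol against the start, which counts as level. Each molecule has a single located transition state here, and others may exist. The end minus the start of case B is 0.0 kcal/mol, too little to call one the lower. The end minus the start of case C comes to 0.1 kcal/mol, and the two count as level. The barriers rise in the order case A, case C, case B. In that sequence the axis of case A joins carbon to carbon, while the axes of case C and case B each join nitrogen to carbon. These molecules differ in more than the groups next to the axis.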